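In `C[c:2]1[cH:1]o[c:7](N)[c:6]1O>>C[C:2]1=[C:6](O)[C@@:7]2(N)O[C@H:1]21`, the bond to make is C7-C1, and nothing breaks outright. In this step, as in every member of its class, a carbon-carbon bond forms, an aromatic carbon-carbon bond becomes a double bond, two aromatic carbon-carbon bonds become single bonds and two aromatic carbon-oxygen bonds become single bonds; the members are steps that start from one molecule, all from a public data set and recomputed here. For the class it counts which bonds change and which of them share an atom, nothing else in the molecule; no member has more than 10 non-hydrogen atoms.

Getting the reactant straight for later: it is a furan, a five-membered aromatic ring of C1, C2, C6, C7 and one oxygen, and that oxygen links C1 to C7. C1 is the one ring carbon with a hydrogen. C2 bears a methyl group, C6 a hydroxyl group and C7 an amino group, so C7 is bonded to both the amino nitrogen and the ring oxygen. C1 and C7 are the two carbons flanking the oxygen, with no bond between them in the furan. C2 and C6 are the two ring carbons bonded to each other on the path round from C1 to C7.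

Three ring bonds change their order as drawn. C7-C6 drops to a single bond. C6-C2 rises to a double bond. C2-C1 drops to a single bond.

The product is bicyclic: the new bond C7-C1 closes a three-membered ring with the oxygen and a four-membered ring with C2 and C6, and the two rings share that bond. The double bond in the four-membered ring carries the methyl and hydroxyl groups. C1, with its hydrogen, and C7, with its amino group, are each bonded to four atoms and are drawn as stereocentres.

Both barriers count from the minimum at the reactant end of the path, at B3LYP-D3(BJ)/def2-SVP, with geometries and harmonic frequencies of that level, as an ideal gas at 298.15 K and 1 atm; in this class one molecule passes through the saddle point. Three terms lead from the electronic barrier to the free energy of activation: zero-point energy, thermal enthalpy, and minus the temperature times the entropy, each as a change. In electronic energy the barrier is 84.1 kcal/mol, in free energy 82.1 kcal/mol: this step's correction comes to -2.0 kcal/mol. Counted over 57 of the class's steps, the correction has a median of -2.7 kcal/mol; the middle four fifths reach from -3.5 kcal/mol to -1.8 kcal/mol; the step told here lies inside that range. Taking 2.7 kcal/mol off the electronic barrier of each of these steps gave the one in free energy to within 0.9 kcal/mol in at least four cases in five: the margin to keep. Applied here the rule yields 81.4 kcal/mol, the calculation 82.1 kcal/mol; that leaves 0.7 kcal/mol, which is inside the margin.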